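The reactant `C/[CH:5]=[CH:8]/[CH2:7][O:4]/[CH:1]=[CH:6]/C(N)=O` is an ether in which O4 joins two unsaturated fragments. On one side O4 is bonded to the methylene carbon C7, which is followed by the double bond between C8 and C5, and C5 carries a methyl group. On the other side O4 is bonded to C1, which is doubly bonded to C6, and C6 carries a primary amide group. Both double bonds are drawn trans. The six atoms C5, C8, C7, O4, C1 and C6 make up one continuous chain, so joining its two ends closes a ring. In the product `C[C@@H:5]([CH:8]=[CH2:7])[C@@H:6](C(N)=O)[CH:1]=[O:4]` the ends have joined, but the chain has broken in the middle, so no ring remains. C6-C5 forms as a new bond between two carbons that are now both stereocentres, and O4-C7 breaks. C1-O4 rises to a double bond, which makes C1 an aldehyde carbon. C7-C8 rises to a double bond, which leaves a terminal vinyl group on C5. C6-C1 drops to a single bond, and C8-C5 drops to a single bond. At the transition state the reacting atoms form a ring of six atoms in a chair shape, with the amide carbonyl group s-cis to the reacting C6-C1 double bond.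

From the structures alone, the forecaster reasoned that the chair would let the two three-atom fragments meet in a staggered way. It reasoned that the amide group on C6 should bring the barrier down somewhat, while the methyl group on C5 was thought to hold bond formation back a little. On the sequence, the forecaster argued that the carbon-oxygen bond should be weaker and more polarizable than the carbon-carbon bond being made, and that the amide group would let the ether side build negative charge while the new bond was still incomplete, so cleavage was expected to come first. The forecaster pictured a transition state roughly midway along a single passage that should contain no intermediate.

Two conventions are needed for what comes next: unless something else is named, an energy here is an electronic energy at B3LYP-D3(BJ)/def2-SVP in the gas phase, and a barrier is counted from the minimum at the reactant end of the path, and bond orders are Wiberg bond orders in the IAO basis and charges are IAO charges. The place to start is the reactant end of the path, with attention on the gap between the two chain ends and on the ether bond: at 2% of the stretch of the path in which the bonds change the electronic energy at B3LYP-D3(BJ)/def2-SVP in the gas phase is 13.6 kcal/mol above the minimum at the reactant end of the path, with C6-C5 at 2.71 Å (bond order 0.04), O4-C7 at 1.50 Å (0.85). The top of the profile is then the quantity to ask for, and the calculation gives a barrier in electronic energy above the minimum at the reactant end of the path at B3LYP-D3(BJ)/def2-SVP in the gas phase that comes to 26.0 kcal/mol. Single-point refinement on the same geometries yields a barrier in electronic energy above the minimum at the reactant end of the path at ωB97M-V/def2-TZVP//B3LYP-D3(BJ)/def2-SVP in the gas phase that comes to 31.8 kcal/mol. As to the height, the blind forecast of 26.0 kcal/mol for the barrier in electronic energy above the minimum at the reactant end of the path at B3LYP-D3(BJ)/def2-SVP in the gas phase was exactly right, which counts as a hit. Where does this summit lie among the bond changes? The blind forecast that the transition state would be central holds: judged by how far the bond changes have come, the transition state is central. Beyond the summit the same two distances are worth reading again on the product side: at 75% of the stretch of the path in which the bonds change the electronic energy at B3LYP-D3(BJ)/def2-SVP in the gas phase is 14.2 kcal/mol above the minimum at the reactant end of the path, with C6-C5 at 1.96 Å (bond order 0.69), O4-C7 at 2.37 Å (0.07). Concerning the two sigma bonds, the blind forecast that O4-C7 would change before C6-C5 along the path holds: along the path O4-C7 changes before C6-C5. For the profile as a whole, the forecast that the path would run in one stage holds: the path runs in one stage.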